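The forecaster thought at once of the propanoyl group on the negatively charged nitrogen, which should pull density out of the dipole. What exactly stands on the page? The reaction as drawn is `CCC(=O)[N-:4][N+:9](C)=[CH2:1].c1coc([C:3]#[CH:7])c1>>CCC(=O)[N:4]1[N:9](C)[CH2:1][C:3](c2ccco2)=[CH:7]1`. As drawn, from left to right, this step is a 1,3-dipolar cycloaddition of an azomethine imine to an alkyne. Partner A is `[CH2:1]=[N+:9](C)[N-:4]C(=O)CC`, which bears C1, N4 and N9, and partner B is `[CH:7]#[C:3]c1ccco1`, which bears C3 and C7. In partner A, N9 carries a methyl group and the methylene end C1, and N4 carries the propanoyl group. In partner B, C3 bears the furan ring and C7 bears a hydrogen. C1-C3 and N4-C7 are the two bonds that form. The product holds a five-membered ring.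

What has to be known about this step? Three things: how high the barrier is, how long the two contacts are at the transition state, and where that transition state lies on the path.

On the barrier, the forecaster reasoned that the furan ring should push density into the alkyne. It expected this alkyne and the acylated dipole to keep the electronic part of the climb moderate. It also expected the joining of two molecules to add a free-energy cost on top of that part. On the contacts, the forecaster argued that C1 should be the more electrophilic end of the dipole. It expected C1-C3 to be the shorter contact, with N4-C7 noticeably longer. The forecaster pictured the forming bonds as only partly developed and the alkyne as still nearly linear. It concluded that the transition state would be central.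

All of that still awaits numbers. Unless something else is named, barriers are counted from the separated molecules and given in free energy (harmonic, 1 atm), in the gas phase, at ωB97M-V/def2-TZVP//B3LYP-D3(BJ)/def2-SVP. What does it cost to bend the partners into place, and what do they get back? The 11.9 kcal/mol of electronic energy to distort partner A, the 10.2 kcal/mol of electronic energy to distort partner B and the electronic interaction energy of -18.0 kcal/mol between them add up to the barrier of 4.1 kcal/mol in electronic energy above the separated molecules at B3LYP-D3(BJ)/def2-SVP in the gas phase. Which pairing of frontier orbitals lies closer in energy? The gap from the HOMO of partner A to the LUMO of partner B at B3LYP-D3(BJ)/def2-SVP, 5.4 eV, is larger than the gap from the HOMO of partner B to the LUMO of partner A at B3LYP-D3(BJ)/def2-SVP, 4.7 eV.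

Next comes the climb in free energy. The step faces a barrier that comes to 22.1 kcal/mol in free energy (harmonic, 1 atm) above the separated molecules at ωB97M-V/def2-TZVP//B3LYP-D3(BJ)/def2-SVP in the gas phase. The blind forecast of 23.0 kcal/mol for the barrier in free energy (harmonic, 1 atm) above the separated molecules at ωB97M-V/def2-TZVP//B3LYP-D3(BJ)/def2-SVP in the gas phase was 0.9 kcal/mol too high, which counts as a hit. And the far end of the path? The step as a whole comes with a -48.4 kcal/mol reaction energy in free energy (harmonic, 1 atm) between the separate, relaxed molecules of the two sides at ωB97M-V/def2-TZVP//B3LYP-D3(BJ)/def2-SVP in the gas phase.

What does the geometry of the saddle point say? Take the carbon-carbon contact. The optimised structure has C1-C3 measuring 2.27 Å at the transition state. The forecast of 2.20 Å for C1-C3 was 0.07 Å too short, which counts as a hit. The nitrogen-carbon contact is the next thing to check. Here the saddle point has N4-C7 measuring 2.28 Å. The forecast of 2.45 Å for N4-C7 was 0.17 Å too long. For comparison, the product shows C1-C3 measuring 1.52 Å at the product end of the path and N4-C7 measuring 1.40 Å.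

A length alone leaves open how far each bond has travelled, so what do the bond orders say? Bond orders are Wiberg bond orders in the IAO basis and charges are IAO charges, at B3LYP-D3(BJ)/def2-SVP. The forming bonds come with a C1-C3 bond order of 0.29 at the transition state and an N4-C7 bond order of 0.25. The old multiple bonds stand at a C1-N9 bond order of 1.43 and a C3-C7 bond order of 2.43. C1-C3 has covered 29% of the way to its product bond order, and N4-C7 has covered 22% of the way to its product bond order. On average the two forming bonds stand at 26% of their change in bond order.

What remains is the position of the transition state on the path. The blind forecast that the transition state would be central does not hold: the transition state is early.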